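Take the two reactants as drawn. Here is the methoxy member with its step, `CO[C:9]([CH-:6][N+:8]#[C:4]C)=[C:10](C)[CH3:1]>>CO/[C:9](=[CH:6]/[N:8]=[CH:4]/C)[C:10](C)=[CH2:1]`, and here is the phenoxy reactant, `C[C:4]#[N+:8][CH-:6][C:9](Oc1ccccc1)=[C:10](C)[CH3:1]`. What sits on the reacting atoms? C4 carries a methyl group and is triply bonded to N8, which has the formal plus charge. C6, next to N8, has the formal minus charge. C1 is a methyl carbon on C10, and C10 bears a second methyl group.

Which bonds must change? H1 moves from C1 to C4, so H1-C1 breaks and H1-C4 forms. As drawn, C1-C10 rises to a double bond, C10-C9 drops to a single bond, C9-C6 rises to a double bond and N8-C4 drops to a double bond.

Now, where is the change? It is the group on C9: methoxy in one member, phenoxy in the other. C9 keeps its neighbours through the step and is neither of the two carbons that exchange H1. It is joined to C10, which carries C1, and to C6, which leads through N8 to C4.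

That leaves you three questions. How high is each barrier? How far has each bond to H1 come at the transition state? Where does each step end?

Start with the energy. What follows is electronic energy at ωB97M-V/def2-TZVP on geometries from B3LYP-D3(BJ)/def2-SVP in the gas phase, with each barrier counted from the reactant at its lowest located minimum, wherever nothing else is named. For this hydrogen shift, going from the phenoxy member to the methoxy member raises the barrier in electronic energy above the reactant at its lowest located minimum at ωB97M-V/def2-TZVP//B3LYP-D3(BJ)/def2-SVP in the gas phase by 1.1 kcal/mol, from 15.9 kcal/mol to 17.0 kcal/mol.

Now go to the transition states. Charges are IAO charges and bond orders are Wiberg bond orders in the IAO basis, at B3LYP-D3(BJ)/def2-SVP. The path from C9 to C1 runs through C10 alone, so look at H1-C1, and then at its partner H1-C4. How do those two bonds compare? At the transition state of the phenoxy member, H1-C1 and H1-C4 are about equally far along, and H1-C1 and H1-C4 are about equally far along at the transition state of the methoxy member.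

What about the charges and the evenness of the change? The two members are about the same in the mean share of their change in bond order that the two forming and breaking bonds have made, the charge on H1, the charge on C1, the charge on C4 and the synchronicity, all at the transition state.

And where does each step end? The reaction energy in electronic energy between the reactant and the product, each at its lowest located minimum at ωB97M-V/def2-TZVP//B3LYP-D3(BJ)/def2-SVP in the gas phase for the methoxy member, -27.3 kcal/mol, is lower than that for the phenoxy member, -25.8 kcal/mol.

Finally, look at the barriers once again: the barrier in electronic energy above the reactant at its lowest located minimum at B3LYP-D3(BJ)/def2-SVP in the gas phase for the phenoxy member, 13.4 kcal/mol, and that for the methoxy member, 13.3 kcal/mol, are about the same.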